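I begin with the ring in which the bonds change, and I read it off the reaction as drawn: `C/[N:3]=[N+:5](\C)[N-:1]C(=O)C(F)(F)F.FC(F)[C:7]#[CH:2]>>C[N:3]1[N:5](C)[N:1](C(=O)C(F)(F)F)[C:7](C(F)F)=[CH:2]1`. At the saddle point the reacting atoms form a ring of five atoms: N3, N5, N1, C7 and C2. The step drawn here, read from left to right, is a 1,3-dipolar cycloaddition of an azimine to an alkyne.

I walk the atoms one by one. N1 carries the trifluoroacetyl group and the formal minus charge. N5, between the other two nitrogens, carries a methyl group and the formal plus charge. N3 carries the second methyl group. On the alkyne, C7 carries the difluoromethyl group and C2 carries the hydrogen. Two bonds must form: N3-C2 and N1-C7. N3-N5 drops to a single bond. C2-C7 is drawn triple on the left and double on the right.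

Now I fix where the structures come from. The saddle point and the minima on both sides were optimised at B3LYP-D3(BJ)/def2-SVP. Every other level is a single point on those geometries. I have three questions. How high is the barrier at each level? What is the reaction energy at each? How far does each level stand from the geometry's own?

I need one convention before any energy: what follows is electronic energy at B3LYP-D3(BJ)/def2-SVP in the gas phase wherever nothing else is named, with each barrier counted from the separated molecules. I start with the barrier where the geometries were made, and the calculation has a barrier of 2.2 kcal/mol in electronic energy above the separated molecules at B3LYP-D3(BJ)/def2-SVP in the gas phase. Now I swap the basis set, and I get a barrier of 8.5 kcal/mol in electronic energy above the separated molecules at B3LYP-D3(BJ)/def2-TZVP//B3LYP-D3(BJ)/def2-SVP in the gas phase. Another functional on the first basis set brings a barrier of 5.1 kcal/mol in electronic energy above the separated molecules at ωB97X-D/def2-SVP//B3LYP-D3(BJ)/def2-SVP in the gas phase. That functional on a third basis set yields a barrier of 8.7 kcal/mol in electronic energy above the separated molecules at ωB97X-D/6-311+G(d,p)//B3LYP-D3(BJ)/def2-SVP in the gas phase. The same basis set with a third functional gives a barrier of 7.1 kcal/mol in electronic energy above the separated molecules at M06-2X/6-311+G(d,p)//B3LYP-D3(BJ)/def2-SVP in the gas phase. A fourth functional, on the basis set of my second level, brings a barrier of 7.0 kcal/mol in electronic energy above the separated molecules at PBE0-D3(BJ)/def2-TZVP//B3LYP-D3(BJ)/def2-SVP in the gas phase.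

Now the product side, in the same order of levels. I begin with a reaction energy in electronic energy between the separate, relaxed molecules of the two sides at B3LYP-D3(BJ)/def2-SVP in the gas phase that comes to -69.6 kcal/mol. My second level has a reaction energy in electronic energy between the separate, relaxed molecules of the two sides at B3LYP-D3(BJ)/def2-TZVP//B3LYP-D3(BJ)/def2-SVP in the gas phase that comes to -57.5 kcal/mol. My third brings a reaction energy in electronic energy between the separate, relaxed molecules of the two sides at ωB97X-D/def2-SVP//B3LYP-D3(BJ)/def2-SVP in the gas phase that comes to -76.0 kcal/mol. The fourth yields a reaction energy in electronic energy between the separate, relaxed molecules of the two sides at ωB97X-D/6-311+G(d,p)//B3LYP-D3(BJ)/def2-SVP in the gas phase that comes to -66.5 kcal/mol. The fifth has a reaction energy in electronic energy between the separate, relaxed molecules of the two sides at M06-2X/6-311+G(d,p)//B3LYP-D3(BJ)/def2-SVP in the gas phase that comes to -66.0 kcal/mol. The sixth closes the row with a reaction energy in electronic energy between the separate, relaxed molecules of the two sides at PBE0-D3(BJ)/def2-TZVP//B3LYP-D3(BJ)/def2-SVP in the gas phase that comes to -67.0 kcal/mol.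

I return to the barrier and take each shift against the geometry's own level. With the basis set swapped, going from B3LYP-D3(BJ)/def2-SVP to B3LYP-D3(BJ)/def2-TZVP//B3LYP-D3(BJ)/def2-SVP, in electronic energy in the gas phase, raises the barrier, counted from the separated molecules, by 6.3 kcal/mol. Next, going from B3LYP-D3(BJ)/def2-SVP to ωB97X-D/def2-SVP//B3LYP-D3(BJ)/def2-SVP, in electronic energy in the gas phase, raises the barrier, counted from the separated molecules, by 2.9 kcal/mol. For the third basis set, going from B3LYP-D3(BJ)/def2-SVP to ωB97X-D/6-311+G(d,p)//B3LYP-D3(BJ)/def2-SVP, in electronic energy in the gas phase, raises the barrier, counted from the separated molecules, by 6.4 kcal/mol. With the third functional, going from B3LYP-D3(BJ)/def2-SVP to M06-2X/6-311+G(d,p)//B3LYP-D3(BJ)/def2-SVP, in electronic energy in the gas phase, raises the barrier, counted from the separated molecules, by 4.9 kcal/mol. Finally, going from B3LYP-D3(BJ)/def2-SVP to PBE0-D3(BJ)/def2-TZVP//B3LYP-D3(BJ)/def2-SVP, in electronic energy in the gas phase, raises the barrier, counted from the separated molecules, by 4.7 kcal/mol.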